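Question: which bonds change between the named atoms of this step, and what barrier does the calculation give for it? As drawn in `COCC[C:4](C)([CH3:5])[Se@:9](C)=[O:6]>>COCC[C:4](C)=[CH2:5].C[Se:9][OH:6]`, Se9 carries a methyl group, a double bond to O6 and a single bond to C4. The step drawn here, read from left to right, is a selenoxide syn elimination. Besides Se9, C4 bears three carbon groups: a methyl group, the methyl carbon C5 that holds H5, and a two-carbon chain ending in a methoxy group. The reactant is drawn with a defined configuration at Se9, and the selenium product has none. H5 passes from C5 to O6: H5-C5 breaks and H5-O6 forms. C4-Se9 breaks, and C5-C4 rises to a double bond. One product, `[CH2:5]=[C:4](C)CCOC`, is an alkene with a methylene end at C5 and no selenium. The other, `C[Se:9][OH:6]`, has Se9 bonded to its methyl group and by a single bond to O6, and O6 bears the former H5. Each barrier stands above the reactant at its lowest located minimum; every structure stays as optimised in the gas phase; a solvent model changes the energy alone; the barriers told here are electronic energies, all at B3LYP-D3(BJ)/def2-SVP. For this step the calculation gives a barrier of 19.3 kcal/mol in a conductor-like polarizable continuum model of acetonitrile and of 18.9 kcal/mol in the SMD (solvation model based on density) continuum model of acetonitrile: a change of -0.4 kcal/mol. Among the steps counted for the class, 148 in all, the same change of model shifts the barrier by -0.4 kcal/mol in the median, and by -0.7 kcal/mol to -0.1 kcal/mol in eight of ten; this step belongs to those counted and lies within that span. For a further step that belongs to this class, the barrier in the conductor-like model of acetonitrile less 0.4 kcal/mol serves as the estimate of the one in the SMD model of acetonitrile, plus or minus 0.3 kcal/mol, the span's greatest distance from the median; the margin speaks of the shift alone and leaves open whether either model is right; more than half of the median shift is margin here (0.3 kcal/mol of 0.4 kcal/mol): the direction carries to a further step, the size much less so. For the step at hand, 19.3 kcal/mol less 0.4 kcal/mol gives 18.9 kcal/mol, the very value computed in the SMD model of acetonitrile, to the tenth; without the 0.4 kcal/mol of the rule the gap is 0.4 kcal/mol. On the same geometries the more reliable ωB97M-V/def2-TZVP puts this step's gas-phase barrier 7.1 kcal/mol higher than B3LYP-D3(BJ)/def2-SVP does.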